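`C/[C:7](C1OCCO1)=[S+:4]\[O-:1].FC(F)[C:5]#[CH:2]`

C7-C2 and O1-C5 are the two bonds to be made; they form in the same step in which C7-S4 drops to a single bond and C2-C5 drops to a double bond, and no bond breaks. The whole reaction is `C/[C:7](C1OCCO1)=[S+:4]\[O-:1].FC(F)[C:5]#[CH:2]>>C[C@@:7]1(C2OCCO2)[S:4][O:1][C:5](C(F)F)=[CH:2]1`.

One partner, `C/[C:7](C1OCCO1)=[S+:4]\[O-:1]`, supplies C7, S4 and O1. In this molecule C7 is doubly bonded to S4, S4 bears a positive formal charge, and O1, singly bonded to S4, bears a negative formal charge. Besides S4, C7 carries a methyl group and a dioxolane ring, attached through the ring carbon that stands between the two ring oxygens. As drawn, the dioxolane group is trans to O1 and the methyl group is cis to it. The dioxolane ring has five ring atoms, two oxygens and three carbons.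

The other partner, `FC(F)[C:5]#[CH:2]`, is a terminal alkyne. C2 is the end of its triple bond that bears a hydrogen, and C5 is the end that bears a difluoromethyl group, whose carbon carries two fluorines and one hydrogen.

At the transition state the reacting atoms C7, S4, O1, C5 and C2 form a ring of five atoms. The product is `C[C@:7]1(C2OCCO2)[CH:2]=[C:5](C(F)F)[O:1][S:4]1`, a neutral molecule with a five-membered ring. Going round this ring, the atoms run C7, S4, O1, C5, C2 and back to C7, and the ring's carbon-carbon double bond lies between C5 and C2. The formal charges on S4 and O1 are gone. C7 is now a stereocentre, drawn with one configuration, and bears S4, C2, the methyl group and the intact dioxolane ring. C5 keeps the difluoromethyl group and is bonded to O1, and C2 keeps its hydrogen.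

A card of this reaction's class is counted over 43 reactions that we have computed ourselves, each with a path that joins its two ends; each is, as drawn, a 1,3-dipolar cycloaddition of a sulfine (a thiocarbonyl oxide) to an alkyne; all of them are computed here along the path that bonds the substituted carbon of the alkyne to the oxygen end of the dipole, and vary in the group trans to the oxygen on the thiocarbonyl S-oxide's methyl-bearing carbon and in the group on the triple bond. At ωB97M-V/def2-TZVP//B3LYP-D3(BJ)/def2-SVP in the gas phase, all energies are electronic; a barrier counts from the separated molecules. On the card the middle eight tenths of the barriers run from 18.5 kcal/mol to 23.8 kcal/mol, around a median of 21.2 kcal/mol. How far such an estimate carries, the members show: left out in turn and given the median of the others, they are missed by 1.7 kcal/mol on the mean; for 60% of them the estimate lies within two kcal/mol. For this reaction the estimate, the median of the other members, is 21.3 kcal/mol. The calculation gives a barrier of 20.2 kcal/mol. This barrier lies inside the span in which eight of ten of the card's barriers lie. At 1.1 kcal/mol too high, the estimate's miss is smaller than the card's mean error of 1.7 kcal/mol. At the saddle point, for C7-C2 eight of ten of the card's reactions have 2.06 Å to 2.26 Å, the card estimates 2.11 Å, and the calculation gives 2.19 Å; for O1-C5 eight of ten of the card's reactions have 2.08 Å to 2.44 Å, the card estimates 2.28 Å, and the calculation gives 2.14 Å. By how far its bonds have changed, this is an early transition state.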